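Which bonds have to be made and broken in `[CH:1]#[N+:4][NH-:3].COC[C:9](COC)=[O:7]>>COC[C:9]1(COC)[NH:3][N:4]=[CH:1][O:7]1`, and what should I allow for on the barrier of a step like this?

Let us take the bonds in turn. Two bonds have to be made: C1-O7 and N3-C9. What gets broken is bond order: C1-N4 drops to a double bond and O7-C9 drops to a single bond, and each of those atom pairs stays joined in the product. As drawn, from left to right, this step is a 1,3-dipolar cycloaddition of a nitrile imine to a carbonyl group.

Now look at what each molecule brings. Take `[CH:1]#[N+:4][NH-:3]`, a chain of three heavy atoms. C1 carries one hydrogen and a triple bond to N4. N4 stands between C1 and N3 and carries the formal positive charge. N3 carries one hydrogen and the formal negative charge. Both ends of the chain bear hydrogen as their one substituent.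

The other molecule, `COC[C:9](=[O:7])COC`, is a ketone. Its carbonyl carbon C9 is double-bonded to O7 and bears two identical methoxymethyl groups, each joined to C9 through its methylene carbon, with an ether oxygen on that carbon.

The labels fix the pairing: the end carbon C1 meets the carbonyl oxygen O7, and the end nitrogen N3 meets the carbonyl carbon C9.

What is new in `COC[C:9]1(COC)[NH:3][N:4]=[CH:1][O:7]1` is a five-membered ring made of C9, N3, N4, C1 and O7. C9 now bears O7, N3 and both methoxymethyl groups, N3 keeps its hydrogen, and C1 keeps its hydrogen beside its new bond to O7. Every atom of the product is formally neutral.

Geometries from B3LYP-D3(BJ)/def2-SVP; on them electronic energies in the gas phase, barriers from the separated molecules. At B3LYP/def2-SVP this step's barrier is 9.2 kcal/mol, at B3LYP-D3(BJ)/def2-SVP 2.1 kcal/mol: a move by -7.1 kcal/mol. Its class, 35 steps computed alike, has a median of -6.5 kcal/mol for that change, with eight of ten from -8.2 kcal/mol to -4.3 kcal/mol: this step lies inside that span. In eight of ten or more of these steps the class's median, added to the barrier at B3LYP/def2-SVP, gave the barrier at B3LYP-D3(BJ)/def2-SVP to within 2.2 kcal/mol: on a next step of the class computed alike allow for that much. On this step itself 9.2 kcal/mol with the median added gives 2.7 kcal/mol, 0.6 kcal/mol from the 2.1 kcal/mol at B3LYP-D3(BJ)/def2-SVP: within that allowance; without the median added the miss is 7.1 kcal/mol; this step is one of the 35 steps counted.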